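The forecaster reasoned first from the two sides of the drawing, a ring on the left and two separate molecules on the right. With labels on the reacting atoms, the step is `C[C@H:5]1[C:1](Cc2ccccc2)=[CH:7][CH2:3][S:9]1(=O)=O>>C/[CH:5]=[C:1](\Cc1ccccc1)[CH:7]=[CH2:3].O=[S:9]=O`. The step drawn here, read from left to right, is a cheletropic loss of sulfur dioxide from a 3-sulfolene to a diene.

The ring on the left has five members: S9, C5, C1, C7 and C3. S9 carries two oxygen atoms and is bonded to both C5 and C3. C5 bears a methyl group, C1 bears a benzyl group, and C3 is a methylene end. The double bond of the ring lies between C1 and C7, and C7 is joined to C3. Two bonds break, C5-S9 and C3-S9. On the right, C5-C1 and C7-C3 are drawn as double bonds and C1-C7 as a single bond, so the diene has the methyl group on a terminal carbon and the benzyl group on an inner one. The second product holds S9 and its two oxygen atoms.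

The forecaster pictured both carbon-sulfur bonds breaking in one step. It reasoned that C5-S9 would be the weaker of the two, with C5 the more substituted carbon. It argued that the methyl group would stabilise any radical or cationic character arising at C5. C5-S9 was therefore expected to be the more heavily stretched bond at the transition state. With an unsubstituted C3, the bond C3-S9 was expected to be stretched less. The forecaster also thought the sulfonyl oxygens would weaken both carbon-sulfur bonds in the reactant. It reasoned that the escape of sulfur dioxide would gain entropy and that this would temper the barrier in free energy. The forecaster expected both bonds to be stretched beyond their reactant lengths and to stop short of full separation. A central transition state should result from that. From these points the forecaster inferred a figure for the barrier.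

The starting ring in the calculation shows C5-S9 measuring 1.85 Å at the reactant end of the path and C3-S9 measuring 1.84 Å. At the methyl-bearing carbon the optimised structure has C5-S9 measuring 2.18 Å at the transition state; the forecast of 2.45 Å for C5-S9 was 0.27 Å too long. At the methylene end the computed geometry has C3-S9 measuring 2.43 Å; the forecast of 2.25 Å for C3-S9 was 0.18 Å too short.

By bond order is meant the Wiberg bond order in the IAO basis, by charge the IAO charge, at B3LYP-D3(BJ)/def2-SVP. The two bonds to sulfur keep a C5-S9 bond order of 0.41 at the transition state and a C3-S9 bond order of 0.29. In the carbon chain of the coming diene, the same geometry carries a C5-C1 bond order of 1.28, a C7-C3 bond order of 1.43 and a C1-C7 bond order of 1.46. C5-S9 has made 47% of its change in bond order, while C3-S9 has made 62% of its change in bond order. C3-S9 is further along than C5-S9 at the transition state. The two breaking bonds have made 54% of their change in bond order on average at the transition state, and the blind forecast that the transition state would be central holds: this is a central transition state.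

The atoms at the breaking bonds can be read in the same way. The sulfur atom carries 1.90 e on S9 at the reactant end of the path and then 1.51 e on S9 at the transition state. The methylene carbon carries -0.44 e on C3 at the reactant end of the path and then -0.31 e on C3 at the transition state.

The remaining question is the height of the step. The level is M06-2X/def2-TZVP//B3LYP-D3(BJ)/def2-SVP in the gas phase and the energies are given in free energy (low modes after Grimme, 1 M), unless something else is named; a barrier is counted from the reactant at its lowest located minimum. The overall balance of the step comes to a 3.7 kcal/mol reaction energy in free energy (low modes after Grimme, 1 M) between the separate, relaxed molecules of the two sides at M06-2X/def2-TZVP//B3LYP-D3(BJ)/def2-SVP in the gas phase. With a continuum medium around the molecules, going from the gas phase to the SMD (solvation model based on density) continuum model of acetonitrile at B3LYP-D3(BJ)/def2-SVP, in electronic energy, raises the barrier, counted from the reactant at its lowest located minimum, by 1.1 kcal/mol. For the other medium, going from the gas phase to the SMD (solvation model based on density) continuum model of toluene at B3LYP-D3(BJ)/def2-SVP, in electronic energy, moves the barrier, counted from the reactant at its lowest located minimum, by 0.6 kcal/mol, which counts as about the same. The choice of method comes next. Across the methods, the barrier in free energy (low modes after Grimme, 1 M) above the reactant at its lowest located minimum in the gas phase, always with the saddle point and the minima on both sides as optimised at B3LYP-D3(BJ)/def2-SVP, comes to 17.6 kcal/mol at B3LYP-D3(BJ)/def2-SVP, 20.4 kcal/mol at B3LYP/6-31G(d), 22.2 kcal/mol at B3LYP-D3(BJ)/def2-TZVP, 26.2 kcal/mol at ωB97X-D/def2-SVP and 29.0 kcal/mol at M06-2X/def2-TZVP. The blind forecast of 33.0 kcal/mol for the barrier in free energy (low modes after Grimme, 1 M) above the reactant at its lowest located minimum at M06-2X/def2-TZVP//B3LYP-D3(BJ)/def2-SVP in the gas phase was 4.0 kcal/mol too high.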